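On first sight of `CC/[CH:9]=[N+:1](\C)[CH2-:6].C[CH:4]=[CH2:7]>>CC[C@H:9]1[N:1](C)[CH2:6][C@@H:4](C)[CH2:7]1`, the forecaster reasoned that the dipole should be a high-energy one with no withdrawing group on it. The step drawn here, read from left to right, is a 1,3-dipolar cycloaddition of an azomethine ylide to an alkene. Here partner A is `[CH2-:6]/[N+:1](C)=[CH:9]/CC`, which bears N1, C6 and C9, and partner B is `[CH2:7]=[CH:4]C`, which bears C4 and C7.

What can be read from the drawing alone? N1 carries a methyl group and the formal positive charge. C6 is a bare methylene end with the formal negative charge, and C9 carries the ethyl group. On the other side, C4 carries the methyl group and C7 is the terminal methylene. The new bonds are C9-C7 and C6-C4, and they close a five-membered ring through N1. C7-C4 drops to a single bond, and so does C9-N1.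

What could be said beyond that without a calculation? The forecaster judged that the small gap between the filled orbital of the ylide and the empty orbital of the alkene should govern this pairing. The forecaster reasoned that this gap would keep the barrier down and would make the transition state early. It pictured both forming bonds as still long at that point. The forecaster reasoned that the methyl groups on C4 and N1 would stand in the way of C6-C4. The forecaster expected the open terminus at C7 to make C9-C7 the shorter of the two.

Each of these claims needs a number, and energy comes first. Unless something else is named, barriers are counted from the separated molecules and given in electronic energy, in the gas phase, at M06-2X/def2-TZVP//B3LYP-D3(BJ)/def2-SVP. How much energy separates the two ends of the step? The calculation arrives at a -74.2 kcal/mol reaction energy between the separate, relaxed molecules of the two sides, in electronic energy at M06-2X/def2-TZVP//B3LYP-D3(BJ)/def2-SVP in the gas phase. That figure says nothing yet about the climb, so what does it cost to bend each partner into its shape at the saddle point? The bill comes to an electronic distortion energy of partner A of 4.2 kcal/mol at B3LYP-D3(BJ)/def2-SVP in the gas phase and an electronic distortion energy of partner B of 3.4 kcal/mol at B3LYP-D3(BJ)/def2-SVP in the gas phase. And what acts between the two partners at that point? The computed structures give an electronic interaction energy of -11.8 kcal/mol between the two distorted partners at the transition state at B3LYP-D3(BJ)/def2-SVP in the gas phase.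

How high, then, is the saddle point itself? One figure is a barrier that comes to 2.9 kcal/mol above the complex of the two partners, in electronic energy at M06-2X/def2-TZVP//B3LYP-D3(BJ)/def2-SVP in the gas phase. The other is a barrier that comes to -1.4 kcal/mol above the separated molecules, in electronic energy at M06-2X/def2-TZVP//B3LYP-D3(BJ)/def2-SVP in the gas phase. The blind forecast of 9.0 kcal/mol for the barrier in electronic energy above the separated molecules at M06-2X/def2-TZVP//B3LYP-D3(BJ)/def2-SVP in the gas phase proved 10.4 kcal/mol too high. The separated molecules first bind to a complex that lies 4.3 kcal/mol below them; the saddle point lies above that complex and below the separated molecules: hence the minus sign.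

Which filled orbital faces which empty one across the two partners? The gap from the HOMO of partner A to the LUMO of partner B at B3LYP-D3(BJ)/def2-SVP, 4.4 eV, is smaller than the gap from the HOMO of partner B to the LUMO of partner A at B3LYP-D3(BJ)/def2-SVP, 7.0 eV.

Now the geometry, which needs a reference of its own. What do the new bonds measure in the closed ring? The optimised structure has C9-C7 at 1.55 Å at the product end of the path and C6-C4 at 1.57 Å. And at the transition state? The saddle point shows C9-C7 at 2.53 Å at the transition state. The forecast of 2.22 Å for C9-C7 proved 0.31 Å too short. The other new bond stands as C6-C4 at 2.53 Å. The forecast of 2.32 Å for C6-C4 proved 0.21 Å too short.

A length alone leaves open how much bonding is present, so the electrons have to be asked as well. Here by bond order is meant the Wiberg bond order in the IAO basis, by charge the IAO charge, at B3LYP-D3(BJ)/def2-SVP. The new links show C9-C7 with a bond order of 0.22 at the transition state and C6-C4 with a bond order of 0.22. The old framework shows C9-N1 with a bond order of 1.34, C6-N1 with a bond order of 1.31 and C7-C4 with a bond order of 1.71. How much charge has crossed between the partners by then? In the calculation, partner A has given up 0.12 e of charge at the transition state, and partner B has taken up 0.12 e of charge at the transition state.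

How does the path divide up? Along the path the bonds change in one stage. At the transition state, C6-C4 and C9-C7 are about equally far along. One question remains, the position of the saddle point between the two ends: the two forming bonds have made 18% of their change in bond order on average at the transition state. The blind forecast that the transition state would be early holds: the saddle point is early.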